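How high is the barrier for this step? I start from the drawing, and I read it slowly.

`[RhH:1]<-1(<-[P](C(C)C)(C(C)C)C(C)C)(<-[CH2:3]=[CH:4]1CN(C(C(Cl)(Cl)Cl)=O)CC=C)(<-[C-]#[O+])<-[C-]#[O+]>>[Rh:1](<-[C-]#[O+])([C@H:4](CN(C(=O)C(Cl)(Cl)Cl)CC=C)[CH3:3])(<-[C-]#[O+])<-[P](C(C)C)(C(C)C)C(C)C`

The coordinates and energies were computed with OrbMol v2, which is a neural network potential. Arrows mark ligand atoms that lend electrons to the metal, and neighbouring carbons with arrows are held side-on as one unit. I take the metal first. What sits on it? At the start Rh1 holds triisopropylphosphine and two carbon monoxide ligands. I also find H1 on Rh1, and the alkene of C3 and C4 in a side-on hold. C3 is the end carbon and carries its own pair of hydrogens. C4 carries a methylene group that leads to a nitrogen. That nitrogen bears a trichloroacetyl group and an allyl group. The allyl alkene stays away from the metal in both drawings, and I leave it aside.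

Which atoms move? As drawn, C3-H1 forms, and Rh1-H1 and Rh1-C3 break. The step is a hydride shift from rhodium to the end carbon of a bound alkene. In the end form, C3 has become a methyl group on C4, and C4 holds Rh1 by a single bond. The drawing also gives C4 a defined configuration there. The phosphine and the carbon monoxide ligands stay on the metal throughout.

The drawing leaves me some questions. Does the alkene start in line for the shift? At the start the alkene lies across the line from Rh1 to H1, so its turn is part of the climb. Do other ligand arrangements enter the count? Forms with the ligands rearranged were not computed.

Now I follow the shape, point by point, and I watch the loop of Rh1, C4, C3 and H1. Rh1-H1 is 1.56 Å before the step and 1.62 Å in the transition state. Before the step C4-C3 is 1.39 Å, at the saddle point 1.43 Å, after the step 1.53 Å. At the top of the path, H1 sits between the metal and the end carbon. Rh1-C3 is 2.25 Å at the saddle, and at the transition state Rh1-C4 is 2.15 Å. The angle C4-Rh1-H1 measures 76° in the transition structure. The angle Rh1-H1-C3 is 89° in the transition state. C3-H1 goes from 1.59 Å at the saddle point to 1.09 Å after the step. That gives me the new bond in its final form.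

What stands behind the energies? OrbMol v2 was fitted to ωB97M-V/def2-TZVPD; a small network taught at this level on similar steps corrected its electronic energies. I can now read off the answer to my opening question. Barriers start from the starting form, as gas-phase electronic energy. The path crosses a saddle point 14.0 kcal/mol above the start. The barrier belongs to one initial conformer. The second minimum sits 3.1 kcal/mol below the first. From the far side I read a return barrier of 17.1 kcal/mol. One last note goes beside these figures. Electronic energies contain no zero-point energy, while a hydrogen moves in this step.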